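The question is what each molecule in this step is, which bond is new between which atoms, and what sits at the reacting atoms. As drawn in `COC(=O)[C:3](/[CH:2]=[N:4]/C)=[N+:8]=[N-:9]>>COC(=O)[c:3]1[cH:2][n:4](C)[n:9][n:8]1`, a methyl ester group sits on C3, C2 carries one hydrogen and N4 carries a methyl group. The step drawn here, read from left to right, is a ring closure of an alpha-diazoimine to a 1,2,3-triazole. The reactant `C/[N:4]=[CH:2]/[C:3](=[N+:8]=[N-:9])C(=O)OC` is an open chain. C3 is the carbon of the diazo group, with N8 in the middle of that group and N9 at its end; N8 bears the formal positive charge and N9 the formal negative charge. C3 is also bonded to C2, and C2 is joined by a double bond to N4, the imine nitrogen. The product `COC(=O)[c:3]1[cH:2][n:4](C)[n:9][n:8]1` is a five-membered ring of two carbons and three nitrogens, with no formal charges. The new bond is N4-N9, which closes the ring C3, C2, N4, N9, N8. No pair of bonded atoms comes apart. With the ring written in localised bonds, N4-C2 and C3-N8 drop to single bonds and C2-C3 rises to a double bond. N4 has two neighbours on the left and three on the right: C2, its methyl carbon and N9.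

The comparison is of electronic energies in the gas phase; each reaction energy is taken between the reactant and the product, each at its lowest located minimum; only the level of the energy changes: the geometries are those of B3LYP-D3(BJ)/def2-SVP. This step's reaction energy is -17.5 kcal/mol at B3LYP-D3(BJ)/def2-SVP and -21.8 kcal/mol at ωB97M-V/def2-TZVP: a shift of -4.3 kcal/mol. Over 92 counted steps of this class, the same change of level shifts the reaction energy by -4.5 kcal/mol in the median, by -5.7 kcal/mol to -3.9 kcal/mol in eight of ten; among those counted, this step lies inside that span. With a further step of this class in hand, take 4.5 kcal/mol off the value at B3LYP-D3(BJ)/def2-SVP, and the result estimates its reaction energy at ωB97M-V/def2-TZVP, give or take 1.2 kcal/mol, as far as that span reaches from the median; such a margin covers the move from one level to the other and says nothing of the error left at the second. This step by the rule: -17.5 kcal/mol less 4.5 kcal/mol comes to -22.0 kcal/mol, against -21.8 kcal/mol at ωB97M-V/def2-TZVP, a gap of 0.2 kcal/mol, inside the margin.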